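How high is the barrier of this step?

`CC1(C)Cc2nc(NC3CCCC3)ncc2[C:5](=[O:6])C1.[RuH:4]<-1<-2<-3<-4<-56(<-[NH:3](C)CC[O]6)<-[cH]6[c]5([cH]1[c]4(C)[cH]3[c]62C)C>>CC1(C)Cc2nc(NC3CCCC3)ncc2[C@H:5]([OH:6])C1.[Ru:4]<-1<-2<-3<-4<-56([O]CC[N:3]6C)<-[cH]6[c]1(C)[cH]2[c]3(C)[cH]5[c]46C`

The drawing holds a ketone and a ruthenium complex. The carbonyl carbon C5 of the ketone belongs to a six-membered carbocycle that carries two methyl groups on one carbon and is fused to a pyrimidine ring bearing a cyclopentylamino group. In the complex, Ru4 carries the hydride H4, and N3, which is bonded to Ru4, carries a methyl group and the proton H3. The step is a transfer of two hydrogens, one from ruthenium and one from nitrogen, to a carbonyl group. As drawn, C5-H4 and O6-H3 form while Ru4-H4 and N3-H3 break. This is one step of the cycle, from a complex treated as formed. The ligands on Ru4 at the start include mesitylene and an amino alkoxide. A neural network potential named OrbMol v2 produced the structures and energies. At the start and at the end the two drawn molecules lie together as one complex.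

The forecaster was given the drawing, the kind of step, the method and a note on the starting form, but no number. The forecaster judged the hydride H4 strongly donating, with an electron-rich mesitylene and an anionic alkoxide around Ru4, and it reasoned that the five-membered chelate held the moderately acidic proton H3 in position. It expected a concerted but asynchronous step through a six-membered cyclic arrangement, with hydride transfer leading and proton transfer following. It judged the ketone activated, as the electron-poor pyrimidine ring made C5 a good hydride acceptor, although the amino group gave some electron density back. It expected the aromatic ring facing the mesitylene to add an attractive contact at the transition state, and, with the energy counted from a hydrogen-bonded minimum and no charge separation needed, it forecast a low barrier. It reasoned that forming the new bonds to H4 and H3 was favourable, while the ketone lost conjugation and the metal became electron-deficient, a deficiency relieved by donation from N3 and the alkoxide oxygen, and it settled on slightly downhill. It reasoned that a reactive hydride and an activated carbonyl pointed to an early saddle point, with the bond to C5 still long and the bond to Ru4 only slightly stretched.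

Turn now to the calculation, beginning with the geometry. The aromatic ring on C5 faces the ring ligand of Ru4, and the opposite arrangement was not computed. At the transition state the hydride lies nearer to carbon than to the metal but still bridges both, and the proton is on the move. C5-H4 comes to 1.22 Å at the saddle point, and Ru4-H4 is 1.95 Å at the transition state. N3-H3 reads 1.16 Å at the saddle point, and at the saddle point O6-H3 comes to 1.34 Å. At the saddle point the angle Ru4-H4-C5 comes to 153°, and the angle N3-H3-O6 measures 173° at the saddle point. At the saddle point O6-C5 comes to 1.33 Å, and Ru4-N3 stands at 2.10 Å at the saddle point. No bond lengths are given for the start and the end, as too few were checked. A stop on the way, at an ion pair in which only the hydride has moved, is not ruled out by this method, and it would mean a second saddle point.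

The energies come next. OrbMol v2 aims to copy ωB97M-V/def2-TZVPD; a small network taught at this level on similar steps corrected the electronic energies. Zero-point energy is left out of the electronic energies, and a hydrogen moves in this step. The scale is gas-phase electronic energy, from the first minimum. This step has a barrier of 20.8 kcal/mol. Only one starting arrangement and conformer of the partners was followed. The end lies 9.6 kcal/mol above the start, and the end faces a return barrier of 11.2 kcal/mol.

The verdicts on the forecast follow, energies first. On the barrier the forecaster said 7.5 kcal/mol, which is 13.3 kcal/mol too low. The guess for the end minus the start, -1.0 kcal/mol, turned out 10.6 kcal/mol too low. Geometry comes last. The guess of 1.62 Å for C5-H4 in the transition structure was 0.40 Å too long, and the guess for Ru4-H4 in the transition state, 1.69 Å, ended up 0.26 Å too short.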